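What becomes of the barrier of this step when one set of geometries is taken to a second level of calculation, and what does that say for a next step of its kind: `C[c:1]1o[c:9](O)[cH:5][c:8]1O>>C[C:1]12O[C:9]1(O)[CH:5]=[C:8]2O`?

The steps classed with this one are steps that start from one molecule, taken from a public data set and computed anew; they share one pattern of bonds with it: a carbon-carbon bond forms, an aromatic carbon-carbon bond becomes a double bond, two aromatic carbon-carbon bonds become single bonds and two aromatic carbon-oxygen bonds become single bonds. In the steps of one class the same bonds change and the same ones share an atom; the members have at most 10 non-hydrogen atoms.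

Start with the groups in the reactant, a furan. C1 bears a methyl group and C9 a hydroxyl group, and these two carbons flank the ring oxygen. C8, next to C1, carries a second hydroxyl group, and C5, between C8 and C9, carries the one hydrogen on the ring. C1 and C9 are joined through the oxygen on one side of the five-membered ring and through C8 and C5 on the other.

Now to the bonds. The new bond C9-C1 forms directly between those two carbons. C9-C5 drops to a single bond, C1-C8 drops to a single bond, and C8-C5 rises to a double bond.

The product is bicyclic: a three-membered ring of C1, C9 and the oxygen shares the new bond with a four-membered ring of C1, C9, C5 and C8. C1 now bears the methyl group, the oxygen, C8 and C9, while C9 bears the hydroxyl group, the oxygen, C5 and C1. The new double bond carries the hydrogen on C5 and the hydroxyl group on C8.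

Both barriers are electronic energies in the gas phase, counted from the minimum at the reactant end of the path, on geometries from B3LYP-D3(BJ)/def2-SVP. Between B3LYP-D3(BJ)/def2-SVP and ωB97M-V/def2-TZVP this step's barrier moves by -2.9 kcal/mol: from 80.2 kcal/mol to 77.3 kcal/mol. The class's own record, 61 steps computed alike: a median move of -2.3 kcal/mol, eight of ten from -3.2 kcal/mol to -1.2 kcal/mol: this step lies inside that span. What carries over to a next step computed alike is the barrier at B3LYP-D3(BJ)/def2-SVP plus the class's median, with an allowance of 1.1 kcal/mol, as an estimate of the barrier at ωB97M-V/def2-TZVP: eight of ten or more of the counted steps lay inside. Left as it stands, this step's 80.2 kcal/mol at B3LYP-D3(BJ)/def2-SVP lies 2.9 kcal/mol from its barrier at ωB97M-V/def2-TZVP; once the median is added the distance is 0.6 kcal/mol (the sum: 77.9 kcal/mol): within the allowance. This step is one of the 61 steps counted.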